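Which groups sit on the reacting atoms of `COC(=O)[c:8]1c(=O)o[cH:9][cH:5][cH:6]1.c1cc([CH:2]=[CH2:7])cs1>>COC(=O)[C@:8]12C(=O)O[C@H:9]([CH:5]=[CH:6]1)[C@@H:2](c1ccsc1)[CH2:7]2`? C8 carries the ester group and stands next to the ring carbonyl carbon. C9 carries the ring oxygen and a hydrogen. In the other partner, C2 carries the thienyl ring and C7 is a methylene end.

As drawn, from left to right, this step is a Diels-Alder reaction of a 2-pyrone with an alkene.

Which bonds change as drawn? Two bonds form, C8-C7 and C9-C2. C7-C2 drops to a single bond, C8-C6 and C5-C9 drop to single bonds, and C6-C5 rises to a double bond.

What should one expect from these structures? The forecaster reasoned that both new bonds would close through a single transition state with no intermediate on the path. The forecaster mistook C8 for the most electrophilic end of the ring because of the ester group and the neighbouring ring carbonyl, which in fact make the far end, C9, the electrophilic one. On that mistaken premise, it expected the thienyl ring to take up the positive character developing at C2, so that C8-C7 should change before C9-C2. The forecaster reasoned that C9-C2 would lag because it joins two substituted carbons. The pyrone ring would have to give up part of its stabilization, and that cost should raise the barrier. The match between the two partners and the dispersion between the rings should lower it again. The forecaster pictured a central transition state with both new bonds partly developed.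

What happens along the path? What follows is electronic energy at B3LYP-D3(BJ)/def2-SVP in the gas phase wherever nothing else is named, with each barrier counted from the complex of the two partners. Charges are IAO charges and bond orders are Wiberg bond orders in the IAO basis. The atoms to watch are C8, C7, C9 and C2. 1% into the stretch of the path in which the bonds change, the electronic energy at B3LYP-D3(BJ)/def2-SVP in the gas phase stands at 12.1 kcal/mol above the complex of the two partners; C8-C7 is 2.64 Å long (bond order 0.05), C9-C2 is 2.71 Å long (0.05).

Where does the transition state lie? The transition state lies at 50% of the stretch of the path in which the bonds change. The blind forecast that the transition state would be central holds: judged by how far the bond changes have come, the transition state is central.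

How high is that saddle point? The calculation finds a barrier in electronic energy above the complex of the two partners at B3LYP-D3(BJ)/def2-SVP in the gas phase that comes to 25.6 kcal/mol. Beside it stands a barrier in electronic energy above the complex of the two partners at ωB97M-V/def2-TZVP//B3LYP-D3(BJ)/def2-SVP in the gas phase that comes to 26.9 kcal/mol. For the height, the blind forecast of 20.0 kcal/mol for the barrier in electronic energy above the complex of the two partners at B3LYP-D3(BJ)/def2-SVP in the gas phase lies 5.6 kcal/mol under the calculated value. As for the shape of the path, the blind forecast that the path would run in one stage holds: along the path the bonds change in one stage.

Do C8-C7 and C9-C2 change together or one after the other? The forecast that C8-C7 would change before C9-C2 along the path does not hold: along the path C8-C7 and C9-C2 change together. C8-C7 is half changed at 55% of the stretch of the path in which the bonds change, and C9-C2 is half changed at 57% of that stretch.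

Return to C8, C7, C9 and C2. 100% into the stretch of the path in which the bonds change, the electronic energy at B3LYP-D3(BJ)/def2-SVP in the gas phase stands at 4.7 kcal/mol below the complex of the two partners; C8-C7 is 1.68 Å long (bond order 0.89), C9-C2 is 1.64 Å long (0.91). At 100% of that stretch the path is not yet at its end: the energy there lies 7.3 kcal/mol above the minimum at the product end of the path. The step comes with a reaction energy in electronic energy between the minima at the two ends of the path at B3LYP-D3(BJ)/def2-SVP in the gas phase that comes to -12.0 kcal/mol. This step's reaction energy is better taken from ωB97M-V/def2-TZVP, which on the same geometries gives -21.4 kcal/mol.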